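Which bonds have to be made and which broken in `C[C:1]1=[CH:7][C:3](=O)[C@H:2](C)C1>>C[C@@:1]1([CH:7]=[C:3]=O)C[C@H:2]1C`? C2-C1 forms and C2-C3 breaks. In the same step, C3-C7 rises to a double bond and C1-C7 drops to a single bond. Steps of two public data sets, computed anew, with the same pattern of forming, breaking and order-changing bonds between the same elements make up its class.

What is the reactant? `C[C:1]1=[CH:7][C:3](=O)[C@H:2](C)C1` is a cyclopentenone, a five-membered carbon ring that holds a ketone and one double bond. Going round the ring from the double bond, the atoms are C1, C7, C3, C2 and a methylene group that closes back onto C1. C1 and C7 share the double bond; C1 bears a methyl group and C7 a hydrogen. C3 is the ketone carbon and stands next to C7, so the double bond and the carbonyl group are conjugated as drawn. C2 bears a methyl group and a hydrogen and is a stereocentre.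

How are the reacting atoms connected? C1, C7, C3 and C2 are four neighbours in a row along the ring. C2 and C1, the two ends of that row, have no bond between them; the methylene group links them. At the saddle point the reacting atoms form a ring of four atoms.

What is new in the product, `C[C@@H:2]1C[C@@:1]1(C)[CH:7]=[C:3]=O`? It has a three-membered carbon ring made of C1, C2 and the methylene group, and a ketene chain in which C3 bears the oxygen and a double bond to C7. C1, now a stereocentre, bears its methyl group and that chain. No hydrogen changes its atom.

Both barriers are electronic energies in the gas phase, counted from the minimum at the reactant end of the path, on geometries from B3LYP-D3(BJ)/def2-SVP. From M06-2X/def2-TZVP to ωB97M-V/def2-TZVP this step's barrier goes from 82.7 kcal/mol to 84.0 kcal/mol: by +1.3 kcal/mol. Over 808 steps of the class, computed alike, that change has a median of +0.4 kcal/mol; its middle eight tenths run from -1.1 kcal/mol to +2.2 kcal/mol: this step lies inside that span. Between M06-2X/def2-TZVP and ωB97M-V/def2-TZVP the class's median move is small, +0.4 kcal/mol: on a next step of this class computed alike it is the allowance that counts: 1.8 kcal/mol around the barrier at M06-2X/def2-TZVP with the median added, as in eight of ten or more of these steps. For this step too the sum came within the allowance: 83.1 kcal/mol, 0.9 kcal/mol from its barrier at ωB97M-V/def2-TZVP; taken as it is, the barrier at M06-2X/def2-TZVP misses that at ωB97M-V/def2-TZVP by 1.3 kcal/mol; this step is itself among the 808 steps counted.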